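`CS(=O)(=O)[N:3]=[N+:2]=[N-:5].CC(C)O[CH:8]=[CH2:4]`

The bonds to make are N3-C8 and N5-C4, in `CS(=O)(=O)[N:3]=[N+:2]=[N-:5].CC(C)O[CH:8]=[CH2:4]>>CC(C)O[C@H:8]1[N:3](S(C)(=O)=O)[N:2]=[N:5][CH2:4]1`. The step drawn here, read from left to right, is a 1,3-dipolar cycloaddition of an azide to an alkene. Nothing has to break outright. C8-C4 drops to a single bond, and N3-N2 drops to a single bond. N2-N5 is drawn double on both sides, so the drawing asks for no change there.

Going through the atoms once, for my own later use. In the azide `CS(=O)(=O)[N:3]=[N+:2]=[N-:5]`, N3 is the nitrogen that carries the methylsulfonyl group, N2 is the central nitrogen with the formal plus charge, and N5 is the terminal nitrogen with the formal minus charge. In the alkene `[CH2:4]=[CH:8]OC(C)C`, C8 is the carbon that carries the isopropoxy oxygen and one hydrogen, and C4 is the methylene end. So the sulfonyl-bearing nitrogen goes onto the oxygen-bearing carbon, and the terminal nitrogen goes onto the methylene end. The product `CC(C)O[C@@H:8]1[CH2:4][N:5]=[N:2][N:3]1S(C)(=O)=O` holds a ring of five atoms. Walking round that ring: C8 carries the isopropoxy oxygen, N3 carries the methylsulfonyl group, N2 and N5 are joined by a double bond, and C4 is the methylene between N5 and C8. Both formal charges of the azide are gone from the drawing of the product.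

What the drawing leaves open is the path itself: its barrier, the place of the transition state, the order of the two new bonds.

For the energies: unless something else is named, an energy here is an electronic energy at B3LYP-D3(BJ)/def2-SVP in the gas phase and a barrier is counted from the complex of the two partners. For the bonds: by bond order is meant the Wiberg bond order in the IAO basis, by charge the IAO charge.

Where does the transition state lie? The transition state comes at 33% of the stretch of the path in which the bonds change. Look at N3-C8 and N5-C4 at that point: once 33% of the stretch of the path in which the bonds change lies behind, the electronic energy at B3LYP-D3(BJ)/def2-SVP in the gas phase has come to 14.0 kcal/mol above the complex of the two partners; N3-C8 measures 2.42 Å (bond order 0.16), N5-C4 measures 2.06 Å (0.41).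

How far have the two forming bonds come there? At the transition state the two forming bonds stand, on average, at 29% of their change in bond order; under 40% counts as early and over 60% as late, so it is early; the per cent of the stretch measures something else, the place on the way.

How high is the barrier? The calculation gives a barrier that comes to 14.0 kcal/mol in electronic energy above the complex of the two partners at B3LYP-D3(BJ)/def2-SVP in the gas phase. Right beside it stands a barrier that comes to 18.9 kcal/mol in electronic energy above the complex of the two partners at ωB97M-V/def2-TZVP//B3LYP-D3(BJ)/def2-SVP in the gas phase.

Do the two new bonds change together or one after the other? Along the path N3-C8 lags behind N5-C4. Bond by bond, N5-C4 has made half of its change by 39% of the stretch of the path in which the bonds change, and N3-C8 has made half of its change by 68% of that stretch. The path has a single stage.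

Now N3-C8 and N5-C4 again: once 98% of the stretch of the path in which the bonds change lies behind, the electronic energy at B3LYP-D3(BJ)/def2-SVP in the gas phase has come to 10.7 kcal/mol below the complex of the two partners; N3-C8 measures 1.62 Å (bond order 0.81), N5-C4 measures 1.48 Å (0.99). At 98% of that stretch the path is not yet at its end: the energy there lies 9.5 kcal/mol above the minimum at the product end of the path. The step carries a reaction energy that comes to -20.2 kcal/mol in electronic energy between the minima at the two ends of the path at B3LYP-D3(BJ)/def2-SVP in the gas phase.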